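Notes to self on this step: `CC[C:5](=O)[O:4]/[CH:8]=[N:9]/c1ccco1>>CC[C:5](=O)[N:9](c1ccco1)[CH:8]=[O:4]`.

The forecaster thought that the lone pair on N9 would have to add to C5 while O4 was being expelled. As drawn, from left to right, this step is a Mumm rearrangement.

Reading the drawing before going on. On the left, C5 is the carbonyl carbon of the propanoyl group, and it is bonded to O4. O4 is bonded to C8, which carries one hydrogen and a double bond to N9. N9 carries the furan ring. On the right, N9 has three single bonds, to C5, to C8 and to the furan ring. C8 is now a formyl carbon with O4 as its double-bonded oxygen. Two drawn changes define the step: N9-C5 forms and O4-C5 breaks. Alongside them, C8-N9 drops to a single bond and C8-O4 rises to a double bond. The ethyl group and the furan ring are drawn alike on both sides.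

Two things to pin down for later: how high the climb is, and what the top looks like.

The forecaster reasoned that N9 would be a weak nucleophile, since the furyl ring should pull its lone pair into conjugation. The forecaster judged that this lone pair would reach C5 with poor overlap. It reasoned that the carbonyl carbon should be only moderately electrophilic, and it thought the ethyl group on C5 would add no activation. The forecaster concluded that all of these points should feed straight into the barrier, with no catalyst present to help.

For the shape of the top, the forecaster expected the step to run downhill through a cyclic arrangement of N9, C8, O4 and C5. The forecaster concluded that the transition state would be central. The forecaster pictured the forming N9-C5 bond as still long, and it pictured the breaking O4-C5 bond as already clearly stretched.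

Now to the calculation, and one convention for everything below: unless the sentence names something else, read every energy as electronic energy at ωB97M-V/def2-TZVP on geometries from B3LYP-D3(BJ)/def2-SVP in the gas phase and every barrier as measured from the reactant at its lowest located minimum.

How high is the climb? The calculation gives a barrier of 25.3 kcal/mol in electronic energy above the reactant at its lowest located minimum at ωB97M-V/def2-TZVP//B3LYP-D3(BJ)/def2-SVP in the gas phase. The blind forecast of 33.0 kcal/mol for the barrier in electronic energy above the reactant at its lowest located minimum at ωB97M-V/def2-TZVP//B3LYP-D3(BJ)/def2-SVP in the gas phase came out 7.7 kcal/mol too high.

Next comes a reaction energy of -9.7 kcal/mol in electronic energy between the reactant and the product, each at its lowest located minimum at ωB97M-V/def2-TZVP//B3LYP-D3(BJ)/def2-SVP in the gas phase.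

On to the geometry, one bond at a time. For the new bond, the reference point is an N9-C5 distance of 1.44 Å at the product end of the path. The optimised structure at the top has an N9-C5 distance of 1.92 Å at the transition state. The forecast of 1.95 Å for N9-C5 came out 0.03 Å too long, which counts as a hit.

The bond that breaks begins with an O4-C5 distance of 1.40 Å at the reactant end of the path. The saddle structure has an O4-C5 distance of 1.88 Å at the transition state. The forecast of 1.80 Å for O4-C5 came out 0.08 Å too short, which counts as a hit.

A definition for the next few lines: by bond order is meant the Wiberg bond order in the IAO basis, by charge the IAO charge, at B3LYP-D3(BJ)/def2-SVP.

The two drawn as forming and breaking show N9-C5 with a bond order of 0.40 at the transition state and O4-C5 with a bond order of 0.39. Around C8 the computed values are C8-O4 with a bond order of 1.41 and C8-N9 with a bond order of 1.46.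

Charges next, each atom beside its own value in the reactant. O4 carries a charge of -0.31 e on O4 at the reactant end of the path and a charge of -0.43 e on O4 at the transition state. For N9 the pair is a charge of -0.32 e on N9 at the reactant end of the path and a charge of -0.28 e on N9 at the transition state. C5 has a charge of 0.53 e on C5 at the reactant end of the path and a charge of 0.50 e on C5 at the transition state.

Last question for these notes: where on the way from one structure to the other does the top stand? N9-C5 has made 39% of its change in bond order, and O4-C5 has made 59% of its change in bond order. On average the two forming and breaking bonds stand at 49% of their change in bond order. The blind forecast that the transition state would be central holds: this is a central transition state.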